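Look at the reactant with me, `[H]/N=[C:1](\N)[C:5](N)(N)[C:3](C)=[C:9]=C`, and take stock of what sits on the reacting atoms. C1 is the amidine carbon: it has a double bond to an imine nitrogen, a single bond to an amino group, and a single bond to C5. C5 is a saturated carbon with two amino groups of its own, and its fourth bond goes to C3. C3 bears a methyl group and is one end of an allene. C9 is the middle carbon of that allene, and beyond it sits a terminal methylene.

Now the product, `[H]/N=[C:1](\N)[C:9](=C)[C:3](C)=[C:5](N)N`. What has to change? C5-C1 breaks, and C1-C9 forms, so the amidine group sits on the other end of the three-carbon frame. In the drawing, C5-C3 rises to a double bond, and C3-C9 drops to a single bond. The outer double bond of the allene stays as a methylene group on C9. How many atoms are involved? Four: C1, C5, C3 and C9 form a four-membered ring at the transition state.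

What would you guess from the structures alone? A forecaster who saw only the drawings tried. The forecaster reasoned that a carbon shift through a ring this small should be costly, because the migrating carbon could not bond well to both ends at once. It reasoned that the two amino groups on C5 should support that carbon as its bond to C1 weakens. The forecaster thought that the amidine carbon could take up electron density between its two nitrogens. The forecaster concluded that this polarity should bring the barrier below that of a plain hydrocarbon shift, though the step would remain demanding. On geometry, the forecaster argued that the breaking bond should be the further advanced of the two, since the amino groups would assist the breaking. It expected the forming contact to be the longer of the two distances.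

How long are the two bonds at the saddle point? The calculation gives lengths of 2.14 Å for C5-C1 and 1.94 Å for C1-C9 at the transition state. On the breaking bond: the forecast of 2.15 Å for C5-C1 came out 0.01 Å too long, which counts as a hit. On the forming bond: the forecast of 2.25 Å for C1-C9 came out 0.31 Å too long.

How far has each bond come? A word on the measures to begin with: the charges are IAO charges and the bond orders are of Wiberg's kind, in the IAO basis, at B3LYP-D3(BJ)/def2-SVP on the data set's geometries. The calculation gives a C5-C1 bond order of 0.32 at the transition state and a C1-C9 bond order of 0.48. In shares of the change: C5-C1 has made 66% of its change in bond order, and C1-C9 has made 49% of its change in bond order. On the two changing bonds: the blind forecast that C5-C1 would be further along than C1-C9 at the transition state has the numbers leaning its way: they put C5-C1 ahead, though not by enough on every measure for a firm call. And the frame of the ring? There the calculation gives a C3-C9 bond order of 1.71 at the transition state and a C5-C3 bond order of 1.03. Where does the charge sit? The calculation puts a charge of 0.29 e on C5 and a charge of 0.14 e on C1. Which side does the saddle point look like? On its position, the saddle point is central.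

Now you can ask how high it lies. The convention for the energies: the level is B3LYP-D3/TZVP in the gas phase and the energies are given in electronic energy, unless something else is named; a barrier is counted from the reactant as the data set optimised it on its own. The saddle point and the energies, at B3LYP-D3/TZVP, come from the RGD1 data set, which assigned the saddle point to this reaction with a trained classifier and reports no path followed from it at a DFT level; ours, on the data set's geometries, are the bond orders and charges, at B3LYP-D3(BJ)/def2-SVP. The data set lists this step in the opposite direction: the side told here as the reactant is the one that it lists as the product, and the barrier told here is counted from the data set's own energies of the saddle point and of that side. The calculation gives a barrier of 61.0 kcal/mol in electronic energy at B3LYP-D3/TZVP in the gas phase (above the reactant as the data set optimised it on its own). On the barrier: the blind forecast of 38.0 kcal/mol for the barrier in electronic energy at B3LYP-D3/TZVP in the gas phase (above the reactant as the data set optimised it on its own) came out 23.0 kcal/mol too low. How do the two sides compare? The calculation gives a reaction energy in electronic energy at B3LYP-D3/TZVP in the gas phase (between the molecules of the two sides, each as the data set optimised it on its own) that comes to -22.3 kcal/mol. And the way back? For that the calculation gives a reverse barrier of 83.3 kcal/mol in electronic energy at B3LYP-D3/TZVP in the gas phase (above the product as the data set optimised it on its own).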